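`C=C[C:3]#[N+:6][O-:2].C[CH:7]=[S:9]`

Your question: when the group on C3 is swapped across these five reactions, which other quantity changes along with the barrier?

The ring in which the bonds change has five atoms, and the vinyl member lets you count them: `C=C[C:3]#[N+:6][O-:2].C[CH:7]=[S:9]>>C=C[C:3]1=[N:6][O:2][C@@H:7](C)[S:9]1`. Take the labels in turn: C3, N6 and O2 belong to `C=C[C:3]#[N+:6][O-:2]`, while C7 and S9 belong to `C[CH:7]=[S:9]`. Two new bonds close the ring, C3-S9 and O2-C7. Each end of the three-atom chain takes one end of the carbon-sulfur double bond.

Now compare the two sides of the drawing. On the left, C3-N6 is a triple bond and S9-C7 is a double bond. On the right, C3-N6 drops to a double bond and S9-C7 drops to a single bond. The formal plus charge on N6 and the formal minus charge on O2 are gone, and the product is a neutral ring. You can walk round it: C3 is double-bonded to N6, N6 is joined to O2, O2 to C7, C7 to S9, and S9 back to C3. C7 ends up with four different neighbours: O2, S9, a hydrogen atom and a methyl group that is present in all five reactions.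

What differs, then? The partner `CC=S` is the same every time, and one group varies, on C3 of the other molecule. Besides the vinyl compound, the series holds `[O-][N+]#CCl` for the chloro member, `[O-][N+]#CBr` for the bromo member, `C#[N+][O-]` for the hydrogen member and `CC#[N+][O-]` for the methyl member.

Where does that group sit relative to the reacting atoms? Directly on C3, one of the atoms that takes a new bond. Look at the chloro product, `C[C@@H:7]1[O:2][N:6]=[C:3](Cl)[S:9]1`: the chlorine atom stays on C3, beside N6 and S9 in the ring. The bond to the varied group is absent from the list of bonds that change. The vinyl group carries a carbon-carbon double bond of its own, and that bond is drawn unchanged in the product.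

Sorted by the atom that the group puts on C3, the five fall into three sets: a carbon atom in the vinyl and methyl members, a halogen atom in the chloro and bromo members, and a hydrogen atom in the hydrogen member. The ring at the transition state has five atoms in every member, and in every member S9 bonds to C3 and O2 bonds to C7.

Three things are open. How high is the climb in each member? How far apart are the reacting atoms at the top of it, and what charge does C3 carry there? And how do the reaction energies compare from member to member? Take them one at a time.

Energies need a stated footing: the level is ωB97M-V/def2-TZVP//B3LYP-D3(BJ)/def2-SVP in the gas phase and the energies are given in electronic energy, unless something else is named; a barrier is counted from the separated molecules. Begin with the vinyl and chloro members: the barrier in electronic energy above the separated molecules at ωB97M-V/def2-TZVP//B3LYP-D3(BJ)/def2-SVP in the gas phase for the chloro member, 1.2 kcal/mol, is lower than that for the vinyl member, 2.5 kcal/mol. Bromine on C3 gives a barrier for the bromo member of 2.2 kcal/mol in electronic energy above the separated molecules at ωB97M-V/def2-TZVP//B3LYP-D3(BJ)/def2-SVP in the gas phase. The hydrogen member comes next: the highest barrier in electronic energy above the separated molecules at ωB97M-V/def2-TZVP//B3LYP-D3(BJ)/def2-SVP in the gas phase in the series is 5.0 kcal/mol, for the hydrogen member. The methyl member, the second with carbon on C3, has a barrier for the methyl member of 2.6 kcal/mol in electronic energy above the separated molecules at ωB97M-V/def2-TZVP//B3LYP-D3(BJ)/def2-SVP in the gas phase. The five values cover a range of 3.8 kcal/mol between the lowest and the highest value of the barrier in electronic energy above the separated molecules at ωB97M-V/def2-TZVP//B3LYP-D3(BJ)/def2-SVP in the gas phase in the series.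

A second convention comes in for what is next: the bond orders are of Wiberg's kind, in the IAO basis and the charges are IAO charges, at B3LYP-D3(BJ)/def2-SVP. How far has the reaction come at the saddle point? The transition state is early in all five members. The methyl member adds a fact of its own: O2-C7 and C3-S9 are about equally far along at the transition state of the methyl member.

That brings up the two distances, each between atoms that share no bond in the separated molecules. How long is the new bond from C3 to S9 there? In rising order of the length of C3-S9 at the transition state: the hydrogen member, 2.45 Å, and the methyl member, 2.48 Å, and the vinyl member, 2.48 Å, about the same; the bromo member, 2.53 Å, and the chloro member, 2.55 Å, about the same. And the new bond from O2 to C7, across the ring? In rising order of the length of O2-C7 at the transition state: the methyl member, 2.27 Å, and the vinyl member, 2.30 Å, about the same; the hydrogen member, 2.35 Å; the bromo member, 2.39 Å; the chloro member, 2.43 Å.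

Does the O2-C7 distance go along with the barrier?

Among the five members, in four of the six pairs that differ in both, the lower barrier in electronic energy above the separated molecules at ωB97M-V/def2-TZVP//B3LYP-D3(BJ)/def2-SVP in the gas phase goes with the longer O2-C7 distance at the transition state, in the other two with the shorter: the two do not go one way together.

Now the charge on C3, the atom that holds the varied group. In rising order of the charge on C3 at the transition state: the hydrogen member, -0.13 e, and the bromo member, -0.12 e, about the same; the chloro member, -0.06 e; the vinyl member, 0.05 e, and the methyl member, 0.06 e, about the same.

Does that charge go along with the barrier?

Among the five members, in three of the five pairs that differ in both, the lower barrier in electronic energy above the separated molecules at ωB97M-V/def2-TZVP//B3LYP-D3(BJ)/def2-SVP in the gas phase goes with the more positive charge on C3 at the transition state, in the other two with the more negative: the two do not go one way together; in one further pair the barrier differs though that charge does not.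

Now the reaction energies, member by member. Closing the ring with the vinyl group in place comes to a reaction energy of -49.8 kcal/mol in electronic energy between the separate, relaxed molecules of the two sides at ωB97M-V/def2-TZVP//B3LYP-D3(BJ)/def2-SVP in the gas phase for the vinyl member. With chlorine on C3 the calculation arrives at a reaction energy of -57.8 kcal/mol in electronic energy between the separate, relaxed molecules of the two sides at ωB97M-V/def2-TZVP//B3LYP-D3(BJ)/def2-SVP in the gas phase for the chloro member. Bromine on C3 brings a reaction energy of -55.2 kcal/mol in electronic energy between the separate, relaxed molecules of the two sides at ωB97M-V/def2-TZVP//B3LYP-D3(BJ)/def2-SVP in the gas phase for the bromo member. Hydrogen on C3 goes with a reaction energy of -48.6 kcal/mol in electronic energy between the separate, relaxed molecules of the two sides at ωB97M-V/def2-TZVP//B3LYP-D3(BJ)/def2-SVP in the gas phase for the hydrogen member. Last in this round stands a reaction energy of -48.8 kcal/mol in electronic energy between the separate, relaxed molecules of the two sides at ωB97M-V/def2-TZVP//B3LYP-D3(BJ)/def2-SVP in the gas phase for the methyl member.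

Does the reaction energy go along with the barrier?

Among the five members, in every pair that differs in both, the lower barrier in electronic energy above the separated molecules at ωB97M-V/def2-TZVP//B3LYP-D3(BJ)/def2-SVP in the gas phase goes with the lower reaction energy between the separate, relaxed molecules of the two sides; in one further pair the barrier differs though the reaction energy does not.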